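`C[N:9](C)[C:4](O)(O)[CH:1]=[CH2:3]`

Two hydroxyl groups, a dimethylamino group and a vinyl group sit on C4 in the reaction `C[N:9](C)[C:4](O)(O)[CH:1]=[CH2:3]>>C[N:9](C)[CH2:3][CH:1]=[C:4](O)O`. The steps of its class are taken from two public data sets and computed anew: those in which the same pattern of bonds between the same elements forms, breaks and changes in order.

What is the starting molecule? It is an open chain with no ring as drawn, and it carries no formal charge. C4 is a saturated carbon with four single bonds and no hydrogen: two bonds run to oxygen, one to N9 and one to C1. C1 bears one hydrogen and is double-bonded to C3, the methylene end of the chain, which bears two hydrogens. N9 carries two methyl groups and has no bond to hydrogen.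

Which bonds change? The dimethylamino group leaves C4 and arrives at C3, the methylene end of the vinyl group. C3-N9 forms. N9-C4 breaks. C3-C1 drops to a single bond. C4-C1 rises to a double bond.

Which atoms do the reacting bonds pass through on the way? In the calculation, the reacting atoms N9, C4, C1 and C3 form a ring of four atoms at the saddle point.

What stays in place? Both methyl groups stay on N9 and both hydroxyl groups stay on C4. Each oxygen keeps its hydrogen, and C1 and C3 keep theirs. No hydrogen changes its place in this step.

What does the product bear that is new? It is again an uncharged open chain, now with the dimethylamino group on its methylene end and a double bond at the carbon that holds the two hydroxyl groups.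

Counted from the minimum at the reactant end of the path: electronic energies, gas phase, geometries from B3LYP-D3(BJ)/def2-SVP throughout.

This step's barrier reads 69.6 kcal/mol at M06-2X/def2-TZVP and 68.2 kcal/mol at ωB97M-V/def2-TZVP, a move by -1.4 kcal/mol. For that change the class's median is -1.5 kcal/mol over 181 steps computed alike; eight of ten lie between -2.2 kcal/mol and -0.9 kcal/mol; this step lies inside that span. In eight of ten or more of these steps the class's median, added to the barrier at M06-2X/def2-TZVP, gave the barrier at ωB97M-V/def2-TZVP to within 0.7 kcal/mol: on a next step of the class computed alike allow for that much. This step's own sum, 68.1 kcal/mol, misses its barrier at ωB97M-V/def2-TZVP by 0.1 kcal/mol: within the allowance; with nothing added the two barriers lie 1.4 kcal/mol apart; this step is itself among the 181 steps counted.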